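`CO[C:5]1=[C:6](C2OCCO2)[CH2:3][N:4]=[N:2][CH2:8]1`

Which bonds change in this step, and how high is its barrier? A methoxy group sits on C5 in the reactant `CO[C:5]1=[C:6](C2OCCO2)[CH2:3][N:4]=[N:2][CH2:8]1`, and C6 bears a five-membered ring with two oxygen atoms, attached through the carbon that lies between those oxygens. C5 and C6 are joined by the one carbon-carbon double bond of the molecule, and each has a methylene neighbour: C8 on C5, C3 on C6. Each methylene carbon is bonded to a nitrogen, C3 to N4 and C8 to N2. N2 and N4 are joined by a double bond, and this closes a six-membered ring of C5, C6, C3, N4, N2 and C8. The step as drawn is `CO[C:5]1=[C:6](C2OCCO2)[CH2:3][N:4]=[N:2][CH2:8]1>>CO[C:5]([C:6](C1OCCO1)=[CH2:3])=[CH2:8].[N:4]#[N:2]`. As drawn, from left to right, this step is a retro-Diels-Alder loss of dinitrogen from a 3,6-dihydropyridazine to a diene. Two bonds break: C3-N4 and C8-N2. Both nitrogen atoms leave the ring as one molecule, and N2-N4 rises to a triple bond in the dinitrogen. C3-C6 rises to a double bond, C5-C8 rises to a double bond, and C6-C5 drops to a single bond. None of the bonds of the five-membered ring or of the methoxy group stands among those that change. In the product `[CH2:8]=[C:5](OC)[C:6](=[CH2:3])C1OCCO1` the six-membered ring is open: C3 and C8 are methylene ends that bear no nitrogen, and the methoxy group and the five-membered ring stay on C5 and C6. Geometries from B3LYP-D3(BJ)/def2-SVP; on them electronic energies in the gas phase, barriers from the reactant at its lowest located minimum. -1.3 kcal/mol: by so much this step's barrier moves from B3LYP-D3(BJ)/def2-SVP, 10.2 kcal/mol, to B3LYP-D3(BJ)/def2-TZVP, 8.9 kcal/mol. The class's own record, 326 steps computed alike: a median move of -1.7 kcal/mol, eight of ten from -2.0 kcal/mol to -1.2 kcal/mol: this step lies inside that span. For a next step of this class computed alike: add the class's median to the barrier at B3LYP-D3(BJ)/def2-SVP and allow for 0.5 kcal/mol: so near the sum came to the barrier at B3LYP-D3(BJ)/def2-TZVP in eight of ten or more of these steps. Tried on this step: 8.5 kcal/mol expected, 8.9 kcal/mol found at B3LYP-D3(BJ)/def2-TZVP: off by 0.4 kcal/mol, inside the allowance.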